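The methyl member is drawn as `C[C:8](=[CH2:7])[CH2:1][B-:6](F)(F)[N+:5](C)=[CH2:3]>>C[C:8]([CH2:7][CH2:3][N:5](C)[B:6](F)F)=[CH2:1]`, the 3-cyanophenyl member as `C[N+:5]([B-:6](F)(F)[CH2:1][C:8](c1cccc(C#N)c1)=[CH2:7])=[CH2:3]>>C[N:5]([B:6](F)F)[CH2:3][CH2:7][C:8](c1cccc(C#N)c1)=[CH2:1]`. One class holds both reactions shown: taken from left to right as drawn, either one is a transfer of the allyl group from boron to the imine carbon within the adduct of an allylborane with an imine, over a ring of six, giving an aminoborane.

The two members differ in a single group, the one on C8: a methyl group in the methyl member, a 3-cyanophenyl group in the 3-cyanophenyl member. The left-hand side of each reaction is one molecule with two opposite formal charges. B6 bears the negative charge and carries two fluorines and the methylene carbon C1. N5 bears the positive charge, is bonded to B6 and a methyl group, and is double-bonded to the methylene carbon C3. C1 is bonded to C8, which is double-bonded to the methylene carbon C7. The right-hand side of each reaction is an uncharged aminoborane, in which a chain from N5 through C3 and C7 reaches C8, and C1 is a terminal methylene carbon. In both members, C7-C3 forms and C1-B6 breaks. C7-C8 drops to a single bond, C8-C1 rises to a double bond, and N5-C3 drops to a single bond. The formal charges on B6 and N5 are gone. On each side the changed group is bonded directly to C8, an atom of both C7-C8 and C8-C1. C8 is next to C7 and C1, the carbons of the bond that forms and of the bond that breaks. The cyano group of the 3-cyanophenyl member stands on the ring, further off from these atoms.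

Which member has the lower, that is the more negative, reaction energy is said only for differences above 1.0 kcal/mol; the four reaction energies are electronic energies, computed at B3LYP-D3(BJ)/def2-SVP; in the solvent model no structure is relaxed again: reactants and products stand as optimised in the gas phase; for both members the reaction energy is taken between the reactant and the product, each at its lowest located minimum, right-hand side less left-hand side. The methyl member's reaction energy in the gas phase amounts to -23.3 kcal/mol, the 3-cyanophenyl member's to -24.0 kcal/mol, 0.7 kcal/mol from each other: no lower member is named. The methyl member has a reaction energy of -17.5 kcal/mol in a conductor-like polarizable continuum model of acetonitrile, the 3-cyanophenyl member one of -18.8 kcal/mol, so that the 3-cyanophenyl member lies 1.3 kcal/mol lower. The 3-cyanophenyl member's reaction energy less the methyl member's equals the energy of an exchange on paper, in which the 3-cyanophenyl member's reaction runs forwards and the methyl member's backwards. On going from the gas phase to the conductor-like model of acetonitrile the reaction energy of the methyl member shifts by +5.8 kcal/mol, the one of the 3-cyanophenyl member by +5.2 kcal/mol; the difference was -0.7 kcal/mol and becomes -1.3 kcal/mol: a change of 0.6 kcal/mol. For this class the count runs over 182 pairs, which draw on 134 reactions: signs aside, the median is 5.5 kcal/mol for a reaction energy's shift and 0.6 kcal/mol for a difference's change, and 1.2 kcal/mol bounds the change in eight pairs out of ten; ranking is possible in the gas phase for 102 pairs: in the conductor-like model of acetonitrile the ranking comes out the same in 86, opposite in none, too close to call in 16; this pair is one of the pairs counted for the class. For one more pair from the class, take the difference in the conductor-like model of acetonitrile to be its value in the gas phase: within 1.2 kcal/mol of that value eight times out of ten; the ranking is kept in 86 of 102 ranked pairs; a difference changes by 0.6 kcal/mol in the median, a reaction energy on its own shifts by 5.5 kcal/mol: at least twice as much; whether the continuum model is right in itself, these counts do not say. The rule, applied to this pair, misses by 0.6 kcal/mol, within the 1.2 kcal/mol allowed; and a ranking is possible in the conductor-like model of acetonitrile (the 3-cyanophenyl member lower) but not in the gas phase.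

How often such an estimate holds was counted on some computed cases of the class; for further cases it may hold less often.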